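`C[CH:7](C)[C@H:5]1C[C@H:3]1[OH:6]`

Which bonds change in this step, and between which named atoms? The ring of atoms in which the bonds change has six members at the saddle point, H7, H6, O6, C3, C5 and C7, in `C[CH:7](C)[C@H:5]1C[C@H:3]1[OH:6]>>C[C:7](C)=[CH:5]C[CH:3]=[O:6].[H][H]`. A hydrogen-hydrogen bond forms, a carbon-carbon bond breaks, a carbon-hydrogen bond breaks, a hydrogen-oxygen bond breaks, a carbon-carbon single bond becomes a double bond and a carbon-oxygen single bond becomes a double bond: this pattern the step shares with the other members of its class, steps that start from one molecule, all from two public data sets, all recomputed at one level. For the class it counts which bonds change and which of them share an atom, nothing else in the molecule; no member has more than 8 non-hydrogen atoms. The reactant is a cyclopropanol, with a three-membered carbon ring made of C3, C5 and one methylene carbon. C3 carries one hydrogen and the hydroxyl group, whose oxygen is O6 and whose hydrogen is H6. C5 carries one hydrogen and an isopropyl group, whose central carbon C7 bears two methyl groups and the hydrogen H7. C3 and C5 are both stereocentres as drawn. The bonds C5-C3, C7-H7 and O6-H6 break, and H7-H6 forms, which gives dihydrogen as one product. The other product is an open-chain unsaturated aldehyde, in which the methylene carbon links C5 to C3. C7-C5 rises to a double bond, with C7 now bearing its two methyl groups and C5 bearing one hydrogen. C3-O6 rises to a double bond, and C3 is now the aldehyde carbon, bearing one hydrogen. In this class one molecule passes through the saddle point; level, geometries and harmonic frequencies: B3LYP-D3(BJ)/def2-SVP; an ideal gas, 298.15 K, 1 atm; barriers count from the minimum at the reactant end of the path. Zero-point energy, thermal enthalpy and entropy all change on the way up; the first two changes, and minus the temperature times the third, make the electronic barrier a free energy of activation. -5.3 kcal/mol: that is the correction of this step, whose barrier is 50.0 kcal/mol in electronic energy and 44.7 kcal/mol in free energy. Among 41 steps of this class the correction runs from -8.7 kcal/mol to -5.5 kcal/mol in four cases of five, with -7.5 kcal/mol as its median; the step told here lies over that range. A margin of 2.0 kcal/mol around the electronic barrier less 7.5 kcal/mol took in at least four in five of these steps: keep it for a further step. On this step the rule predicts 42.5 kcal/mol, the calculation finds 44.7 kcal/mol, 2.2 kcal/mol away, outside the margin. B3LYP-D3(BJ)/def2-SVP puts this step's electronic barrier too low: on the same geometries ωB97M-V/def2-TZVP gives 57.9 kcal/mol.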